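The bonds to be made and broken are named by the atom labels of the reaction as drawn: `CC[N+:5](=[CH2:7])[C-:6](C#N)[C:8](C(OC)OC)=[O:4]>>CC[N:5]1[CH2:7][O:4][C:8](C(OC)OC)=[C:6]1C#N`. As drawn, from left to right, this step is a ring closure of an acyl azomethine ylide to a 4-oxazoline. One new bond appears, C7-O4, and none is lost outright. N5-C7 drops to a single bond, C8-O4 drops to a single bond, and C6-C8 rises to a double bond. In the reactant, N5 carries the formal plus charge and is bonded to three carbons: C7, a methylene end; C6; and the carbon of an ethyl group. C6 carries the formal minus charge and bears a cyano group. C8 is a ketone carbon with O4 as its oxygen, and it bears a dimethoxymethyl group. The product has no formal charges and contains a five-membered ring made up of N5, C7, O4, C8 and C6. In that product, O4 is an ether oxygen and N5 is a neutral nitrogen with three single bonds. Every barrier here is an electronic energy at B3LYP-D3(BJ)/def2-SVP; barriers are heights above the reactant at its lowest located minimum; the geometries are those optimised in the gas phase, and a solvent model enters by single-point energies on them. For this step the calculation gives a barrier of 9.7 kcal/mol in a conductor-like polarizable continuum model of acetonitrile and of 9.0 kcal/mol in the SMD (solvation model based on density) continuum model of acetonitrile, a shift of -0.7 kcal/mol with the change of model. Among the steps counted for the class, 55 in all, this change of model moves the barrier by -0.5 kcal/mol in the median; -0.7 kcal/mol to -0.4 kcal/mol covers eight of ten steps; this step belongs to those counted and lies at the lower edge of that span. As for a further step of this class, the class's rule gives that step's barrier in the SMD model of acetonitrile as the one in the conductor-like model of acetonitrile less 0.5 kcal/mol; the margin that goes with the estimate is 0.2 kcal/mol (so far does the span reach from its median); the margin speaks of the shift alone and leaves open whether either model is right. With this step's own numbers the rule reads 9.7 kcal/mol less 0.5 kcal/mol, or 9.2 kcal/mol; the calculation in the SMD model of acetonitrile gives 9.0 kcal/mol, a distance of 0.2 kcal/mol, inside the margin; the barrier in the conductor-like model of acetonitrile, left as it is, lies 0.7 kcal/mol from the value computed in the SMD model of acetonitrile.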